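`CC(=O)[C:1]#[N+:7][O-:8].COC(=O)O[CH:4]=[CH2:9]`

Bonds to make: C1-C9 forms and O8-C4 forms. Nothing is marked as breaking. I start there.

The partners are `CC(=O)[C:1]#[N+:7][O-:8]` and `COC(=O)O[CH:4]=[CH2:9]`. C1 carries the acetyl group and is triply bonded to N7. N7 bears the formal positive charge, O8 the negative one. In the other molecule C4 bears the oxygen of the methyl carbonate group, and C9 is the methylene end of the alkene.

Now the pairing. C1 goes to C9, the unsubstituted carbon. O8 goes to C4, the carbon with the carbonate oxygen. As drawn, C1-N7 drops to a double bond. C9-C4 drops to a single bond. The product is `COC(=O)O[C@H:4]1[O:8][N:7]=[C:1](C(C)=O)[CH2:9]1`. Its ring holds C1, N7, O8, C4 and C9, five atoms as drawn, and C4 is now a stereocentre.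

At the saddle point the reacting atoms form a ring of five atoms. The saddle point and the minima on both sides were optimised at B3LYP-D3(BJ)/def2-SVP in the gas phase. Every other level is a single point on those structures.

What is open? How high is the climb from the separated molecules? How does that number differ when I go from the geometry's own level to each of the two others?

I need a convention before any energy: what follows is electronic energy at B3LYP-D3(BJ)/def2-SVP in the gas phase wherever nothing else is named, with each barrier counted from the separated molecules.

Shifts come before the barriers. I take the same hybrid with the other basis set. For this saddle point, set against B3LYP-D3(BJ)/def2-SVP, B3LYP/6-31G(d)//B3LYP-D3(BJ)/def2-SVP raises the barrier, counted from the separated molecules, by 6.2 kcal/mol, both in electronic energy in the gas phase (this shift includes the effect of dropping the dispersion correction).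

Next the other hybrid, on the geometry's own basis set. Here, set against B3LYP-D3(BJ)/def2-SVP, PBE0-D3(BJ)/def2-SVP//B3LYP-D3(BJ)/def2-SVP moves the barrier, counted from the separated molecules, by 0.8 kcal/mol, which counts as about the same, both in electronic energy in the gas phase.

Now the barriers themselves. In the calculation, keeping the structures of the saddle point and of the minima on both sides as B3LYP-D3(BJ)/def2-SVP gave them, the barrier in electronic energy above the separated molecules in the gas phase is 5.9 kcal/mol at B3LYP-D3(BJ)/def2-SVP, 12.0 kcal/mol at B3LYP/6-31G(d) and 6.7 kcal/mol at PBE0-D3(BJ)/def2-SVP.

The reaction energies get their own turn. How much energy separates the two sides? At the geometry's own level I find a -51.3 kcal/mol reaction energy in electronic energy between the separate, relaxed molecules of the two sides at B3LYP-D3(BJ)/def2-SVP in the gas phase. The single points with the other basis set yield a -49.8 kcal/mol reaction energy in electronic energy between the separate, relaxed molecules of the two sides at B3LYP/6-31G(d)//B3LYP-D3(BJ)/def2-SVP in the gas phase. The other hybrid comes out with a -58.1 kcal/mol reaction energy in electronic energy between the separate, relaxed molecules of the two sides at PBE0-D3(BJ)/def2-SVP//B3LYP-D3(BJ)/def2-SVP in the gas phase.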